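What sits where, from the drawing alone. `CC[N+:3](=[CH2:6])[O-:9].c1cc(C[C:1]#[CH:5])co1>>CC[N:3]1[CH2:6][C:1](Cc2ccoc2)=[CH:5][O:9]1` N3 carries an ethyl group and the formal positive charge. C6 is a plain methylene end, double-bonded to N3, with nothing on it but two hydrogens. O9 is attached to N3 and holds the formal negative charge. On the other partner, C5 is the terminal alkyne carbon with its one hydrogen, and C1 carries a methylene group that links the triple bond to a furan ring. So the substituent on the alkyne stands on C1, and C5 has none. The furan ring takes no part in the bonds drawn as changing.

The step drawn here, read from left to right, is a 1,3-dipolar cycloaddition of a nitrone to an alkyne.

Reading the labels across the arrow, C6-C1 forms and O9-C5 forms, and these are the two new bonds. C6-N3 drops to a single bond, and the triple bond C1-C5 ends up as a double bond between the same two atoms, with C1 still holding the methylene link to the furan. The new ring on the right of the arrow has five atoms. Going round it: N3, C6, C1, C5, O9, and back to N3. The ethyl group and the furan ring come through as drawn on the left.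

Some bookkeeping before any numbers. The setting, unless another is named: electronic energy, B3LYP-D3(BJ)/def2-SVP, the gas phase, with a barrier measured from the complex of the two partners. By bond order is meant the Wiberg bond order in the IAO basis.

Walking the path from the reactant end, the pairs to watch are C6 with C1 and O9 with C5: once 4% of the stretch of the path in which the bonds change lies behind, the electronic energy at B3LYP-D3(BJ)/def2-SVP in the gas phase has come to 7.3 kcal/mol above the complex of the two partners; C6-C1 measures 2.64 Å (bond order 0.06), O9-C5 measures 2.45 Å (0.07).

Where does the transition state lie for C6-C1 and O9-C5? The transition state is reached at 41% of the stretch of the path in which the bonds change. For C6-C1 and O9-C5: once 41% of the stretch of the path in which the bonds change lies behind, the electronic energy at B3LYP-D3(BJ)/def2-SVP in the gas phase has come to 16.5 kcal/mol above the complex of the two partners; C6-C1 measures 2.15 Å (bond order 0.36), O9-C5 measures 2.11 Å (0.33).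

How high is the barrier for joining C6 to C1 and O9 to C5? The calculation puts it at a barrier of 16.5 kcal/mol at B3LYP-D3(BJ)/def2-SVP in the gas phase, in electronic energy, above the complex of the two partners. Beside it stands a barrier of 20.3 kcal/mol at ωB97M-V/def2-TZVP//B3LYP-D3(BJ)/def2-SVP in the gas phase, in electronic energy, above the complex of the two partners.

How far have the two forming bonds got at the transition state? The two forming bonds have made 33% of their change in bond order at the transition state, on average: by that measure (under 40% early, over 60% late) it is early; where it lies on the way, in per cent of the stretch, is another measure. Along the path the bonds change in one stage.

The point at 41% of the stretch of the path in which the bonds change is not the path's end: its energy stands 58.9 kcal/mol above the minimum at the product end of the path. The step as drawn has a reaction energy of -42.4 kcal/mol at B3LYP-D3(BJ)/def2-SVP in the gas phase, in electronic energy, between the minima at the two ends of the path.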